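Reading the groups off the drawn step, `CCOC(=O)[C:10]([CH-:5][N+:2]#[C:8]C)=[C:6](C)[CH3:7]>>CCOC(=O)/[C:10](=[CH:5]/[N:2]=[CH:8]/C)[C:6](C)=[CH2:7]`: a methyl group sits on the nitrile carbon C8, C7 is a methyl group on C6, and C6 carries a second methyl group as well. An ethyl ester group sits on C10, and C5 bears one hydrogen.

The step drawn here, read from left to right, is a [1,6] shift of hydrogen from a methyl group, cis to the dipole on the far carbon of the vinyl group, to the nitrile carbon of a C-vinyl nitrile ylide, giving a 2-azatriene.

On the left stands the ylide. C5 carries a formal negative charge, N2 carries a formal positive charge, and N2 is triple-bonded to the nitrile carbon. C10 and C6 share a double bond in this drawing. On the right stands an open chain of six heavy atoms, running C7, C6, C10, C5, N2, C8, with three double bonds and both formal charges gone.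

The one new bond is H7-C8, and the one bond lost is H7-C7. Three carbon-carbon bonds change as drawn. C7-C6 rises to a double bond. C10-C5 rises to a double bond. C6-C10 drops to a single bond. The triple bond between nitrogen and the nitrile carbon is a double bond on the right. C7, a methyl carbon on the left, is a methylene end on the right, and C8 bears the former H7 beside its methyl group.

Both reaction energies are differences between the reactant and the product, each at its lowest located minimum, product side less reactant side; the class is one in which one molecule becomes another; energies, geometries and harmonic frequencies alike come from B3LYP-D3(BJ)/def2-SVP, gas phase; free energies are for ideal gases at 298.15 K, each species at 1 atm; the entropy term of a correction is minus that temperature times the change of entropy, so a loss of entropy gives it a plus sign.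

The correction of this step is +1.0 kcal/mol: its reaction energy is -22.3 kcal/mol in electronic energy and -21.3 kcal/mol in free energy.

The number of molecules stays the same, so translation and nearly all rotation carry over: the entropy term alone comes to +0.6 kcal/mol; zero-point energy and thermal enthalpy make up the other +0.4 kcal/mol of the correction.

Whatever the class, over 17,607 computed steps in which one molecule becomes another, the largest with 26 non-hydrogen atoms, the median correction is +0.1 kcal/mol, four in five from -1.6 kcal/mol to +3.1 kcal/mol; where no class is known, the rule by the count of molecules adds nothing to the electronic reaction energy; keep a margin of 3.0 kcal/mol.

The 166 steps counted for this class have their median correction at +2.2 kcal/mol, and four in five of the corrections lie between +1.3 kcal/mol and +3.2 kcal/mol; the step told here stands under that range.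

For a further step of the class: add 2.2 kcal/mol to its electronic reaction energy to obtain the one in free energy; margin 1.0 kcal/mol, that range's farthest reach from its median, which covers at least four in five of the counted steps; it is the correction's spread that the margin measures: how accurate the reaction energy is at this level is another matter.

Here the rule by the count of molecules leaves -22.3 kcal/mol as it stands, and the calculation gives -21.3 kcal/mol: a gap of 1.0 kcal/mol, inside that rule's margin of 3.0 kcal/mol.

The class's rule on this step: -22.3 kcal/mol plus 2.2 kcal/mol gives -20.1 kcal/mol, which lies 1.2 kcal/mol from the computed -21.3 kcal/mol, outside the class's margin of 1.0 kcal/mol; here the rule by the count of molecules comes nearer.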